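`O[C:12]([C@H:8]1[O:5][C@@H:3]([n:9]2[cH:2]nc3c2nc(NC(=O)C)nc3Cl)[C@H:1]([O:6]C(C)=O)[C@@H:11]([C@@H:10]1[O:7]C(C)=O)[O:4]C(C)=O)=O`

A note on the shape of this one. It has a purine, which is a six-membered ring fused to a five-membered ring along a shared carbon-carbon edge, and a separate six-membered sugar ring with oxygen O5 as its ring member, and the two parts are joined only by the single bond from N9 of the purine to C3 of the sugar. `O[C:12]([C@H:8]1[O:5][C@@H:3]([n:9]2[cH:2]nc3c2nc(NC(=O)C)nc3Cl)[C@H:1]([O:6]C(C)=O)[C@@H:11]([C@@H:10]1[O:7]C(C)=O)[O:4]C(C)=O)=O`

The purine carries a chlorine on its six-membered ring and an acetylamino group on the carbon between that ring's nitrogens, while C2 stands in the five-membered ring beside N9. A neural network potential named OrbMol v2 produced both geometries and energies. The sugar ring runs C3-C1-C11-C10-C8-O5 and closes back on C3. Every ring carbon bears a group: the purine on C3, acetate esters through O6 on C1, O4 on C11 and O7 on C10, and a carboxylic acid, C12, on C8. The motion is a tetrahydropyran ring passing out of its chair. The drawing leaves several things open. Which chair does the ring start from, and which groups are axial there? Is that the lower chair? What shape does the ring reach, and does the purine stay still on its bond to the sugar? What is the barrier, and where does the step end?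

The chair is the one in which N9 on C3 is equatorial, O6 on C1 is equatorial, O4 on C11 is axial, O7 on C10 is equatorial and C12 on C8 is equatorial. The path starts from this chair, which need not be the lower one. The ring sets out as a chair and finishes as a twist-boat. The ring's puckering amplitude moves from 0.57 Å through 0.55 Å at the top to 0.67 Å. A turn about N9-C3 comes with the motion. The potential approximates ωB97M-V with def2-TZVPD. Now for the energies of this step, taken from the chair over the top and into the twist-boat. Gas-phase electronic energy is meant, measured from the first minimum, except where stated. The ring passes over a saddle point 1.8 kcal/mol above the start in electronic energy, and the same crossing carries 3.3 kcal/mol as the free energy of activation at 298 K (low modes after Grimme). The barrier rests on one starting conformer. The end lies at -0.3 kcal/mol in electronic energy against the start, which counts as level. In free energy at 298 K the end lies at 0.9 kcal/mol against the start. The inverted chair lies beyond this step and was not computed.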